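`Cc1ccc(/[CH:2]=[CH:1]\[O:9][CH2:7][CH:6]=[CH2:4])cc1`

Six atoms carry everything in this step: C2, C1, O9, C7, C6 and C4. In the reactant `Cc1ccc(/[CH:2]=[CH:1]\[O:9][CH2:7][CH:6]=[CH2:4])cc1` they make an open chain, with C2 holding the tolyl ring at one end and the methylene carbon C4 at the other end. The product is `Cc1ccc([C@@H:2]([CH2:4][CH:6]=[CH2:7])[CH:1]=[O:9])cc1`.

Reading the two drawings against each other: C2-C4 forms, and O9-C7 breaks. C1-O9 rises to a double bond and becomes the aldehyde carbonyl. C7-C6 rises to a double bond. C2-C1 drops to a single bond, and C6-C4 drops to a single bond as well. The allyl group is thus turned end for end: it was held to oxygen through C7, and it ends up held to carbon through C4. C2 becomes a stereocentre.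

At the saddle point the reacting atoms form a ring of six atoms, and its shape is a boat.

Convention for these notes: the level is B3LYP-D3(BJ)/def2-SVP in the gas phase and the energies are given in electronic energy, unless something else is named; a barrier is counted from the reactant at its lowest located minimum. The saddle point and the minima on both sides were optimised there; each other level is a single point on those structures.

How high is the barrier at the geometry's own level? The optimised structures give a barrier of 28.1 kcal/mol in electronic energy above the reactant at its lowest located minimum at B3LYP-D3(BJ)/def2-SVP in the gas phase. The step itself comes with a -13.9 kcal/mol reaction energy in electronic energy between the separate, relaxed molecules of the two sides at B3LYP-D3(BJ)/def2-SVP in the gas phase.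

How far does the number differ at the other levels? Start with the same functional and the other basis set, which yields a barrier of 25.9 kcal/mol in electronic energy above the reactant at its lowest located minimum at B3LYP-D3(BJ)/6-31G(d)//B3LYP-D3(BJ)/def2-SVP in the gas phase. As a shift, set against B3LYP-D3(BJ)/def2-SVP, B3LYP-D3(BJ)/6-31G(d)//B3LYP-D3(BJ)/def2-SVP lowers the barrier, counted from the reactant at its lowest located minimum, by 2.1 kcal/mol, both in electronic energy in the gas phase. Its energy balance is a -15.4 kcal/mol reaction energy in electronic energy between the separate, relaxed molecules of the two sides at B3LYP-D3(BJ)/6-31G(d)//B3LYP-D3(BJ)/def2-SVP in the gas phase.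

Next the second hybrid with the geometry's basis set. Here the single points return a barrier of 32.3 kcal/mol in electronic energy above the reactant at its lowest located minimum at PBE0-D3(BJ)/def2-SVP//B3LYP-D3(BJ)/def2-SVP in the gas phase. In terms of the shift, set against B3LYP-D3(BJ)/def2-SVP, PBE0-D3(BJ)/def2-SVP//B3LYP-D3(BJ)/def2-SVP raises the barrier, counted from the reactant at its lowest located minimum, by 4.2 kcal/mol, both in electronic energy in the gas phase.

Then the Minnesota functional, in two basis sets. With the Pople set I have a barrier of 35.2 kcal/mol in electronic energy above the reactant at its lowest located minimum at M06-2X/6-311+G(d,p)//B3LYP-D3(BJ)/def2-SVP in the gas phase, and set against B3LYP-D3(BJ)/def2-SVP, M06-2X/6-311+G(d,p)//B3LYP-D3(BJ)/def2-SVP raises the barrier, counted from the reactant at its lowest located minimum, by 7.2 kcal/mol, both in electronic energy in the gas phase. With the triple-zeta set the result is a barrier of 36.5 kcal/mol in electronic energy above the reactant at its lowest located minimum at M06-2X/def2-TZVP//B3LYP-D3(BJ)/def2-SVP in the gas phase, and set against B3LYP-D3(BJ)/def2-SVP, M06-2X/def2-TZVP//B3LYP-D3(BJ)/def2-SVP raises the barrier, counted from the reactant at its lowest located minimum, by 8.5 kcal/mol, both in electronic energy in the gas phase.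

Finally the range-separated level: set against B3LYP-D3(BJ)/def2-SVP, ωB97M-V/def2-TZVP//B3LYP-D3(BJ)/def2-SVP raises the barrier, counted from the reactant at its lowest located minimum, by 7.3 kcal/mol, both in electronic energy in the gas phase. For the two sides of the step it has a -17.1 kcal/mol reaction energy in electronic energy between the separate, relaxed molecules of the two sides at ωB97M-V/def2-TZVP//B3LYP-D3(BJ)/def2-SVP in the gas phase.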